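`[H]/[N:9]=[C:2]1/[CH:5]=[C:6](O)O[C:8]1=C`

C6-C8 has to be made and C8-C2 has to be broken in the step `[H]/[N:9]=[C:2]1/[CH:5]=[C:6](O)O[C:8]1=C>>C=[C:8]1O[C:6]1(O)[CH:5]=[C:2]=[NH:9]`. By its class are meant the steps of two public data sets, computed anew, that share its pattern of bonds formed, broken and changed in order between the same elements. The reactant is built on a five-membered ring of C2, C5, C6, C8 and one oxygen atom, and that oxygen links C6 to C8. C2 lies outside any heteroatom link of the ring: it bears no hydrogen, is joined to C5 and C8 by single bonds, and carries an exocyclic imine group, double-bonded to N9. N9 bears one hydrogen. C5 bears one hydrogen and is double-bonded to C6 inside the ring. C6 carries a hydroxyl group and the ring oxygen. C8 carries the ring oxygen and an exocyclic methylene group. C6 and C8 share the oxygen as a neighbour and have no bond to each other in the reactant. The new bond C6-C8 forms between these two carbons. C8-C2 breaks, and the five-membered ring is lost. C6-C5 drops to a single bond, and C2-C5 rises to a double bond. C2-N9 is drawn as a double bond on both sides of the arrow. At the saddle point, four of the reacting atoms, C2, C5, C6 and C8, form a ring, and C2-N9 lies outside it. The product holds a new three-membered ring of C6, C8 and the oxygen. C8 now bears the methylene group on that small ring, and C6 bears the hydroxyl group and an open chain of cumulated double bonds through C5 and C2 to N9, which keeps its hydrogen.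

Counted from the minimum at the reactant end of the path: electronic energies, gas phase, geometries from B3LYP-D3(BJ)/def2-SVP throughout. The barrier of this step: 86.8 kcal/mol at B3LYP/def2-SVP; 87.0 kcal/mol at B3LYP-D3(BJ)/def2-SVP; the move, +0.2 kcal/mol. That move has a median of -0.4 kcal/mol in its class (808 steps computed alike) and runs from -1.4 kcal/mol to +0.4 kcal/mol in eight of ten: this step lies inside that span. The class's median move, -0.4 kcal/mol, is small: what counts on a next step of this class computed alike is the allowance: the barrier at B3LYP/def2-SVP with the median added came within 1.0 kcal/mol of the barrier at B3LYP-D3(BJ)/def2-SVP in eight of ten or more of these steps. This step's own sum, 86.4 kcal/mol, misses its barrier at B3LYP-D3(BJ)/def2-SVP by 0.6 kcal/mol: within the allowance; without the median added the miss is 0.2 kcal/mol; this step is itself among the 808 steps counted.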